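The forecaster thought first that this would be a crowded rearrangement and no simple addition. Let us put the two molecules on the board: partner A is `C=[CH:2][CH:8]=[C:4]=O`, which bears C2, C4 and C8, and partner B is `C[CH:1]=O`, which bears C1 and H1. Reading the drawn structures, C4-C2 forms while C8-C2 breaks, which moves the vinyl carbon from one neighbour to the next. On the other side C1-H1 breaks, and C8 takes both pieces: C8-H1 forms and C8-C1 forms. C8 ends up as a methylene carbon between two carbonyl groups.

The forecaster reasoned that such a step should be costly. It reasoned that the transfer of the formyl hydrogen would have no polar push to speak of, and that the shift of the vinyl carbon would demand further reorganisation of the cumulated system. The forecaster thought the methyl group on C1 would help that carbon accept a new bond, but it thought this help would not make up for the cost. The forecaster expected the hydrogen to stand roughly midway between its old and its new carbon. It expected the new carbon-carbon contact between the partners to remain long and partly developed. The forecaster guessed an overall central placement of the transition state along the path.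

Now we go to the optimised saddle point, and we begin with the hydrogen. The structure shows C8-H1 at 1.77 Å at the transition state, beside C1-H1 at 1.16 Å. The forecast of 1.45 Å for C8-H1 came out 0.32 Å too short. The second contact between the partners is the carbon-carbon one, where we find C8-C1 at 2.77 Å. On this distance, the forecast of 2.20 Å for C8-C1 came out 0.57 Å too short.

What about the shift inside partner A? There the geometry has C4-C2 at 1.60 Å and C8-C2 at 2.06 Å. To weigh the bonds against one another we need a common scale: the bond orders are of Wiberg's kind, in the IAO basis and the charges are IAO charges. On that scale C4-C2 has made 71% of its change in bond order at the transition state, and C8-C2 has made 73% of its change in bond order. For the bonds that involve partner B, C8-H1 has made 14% of its change in bond order, C8-C1 has made 6% of its change in bond order, and C1-H1 has made 13% of its change in bond order. As for the sequence, along the path C8-C2 and C4-C2 change together, and along the path C8-C2 changes before C8-H1. We can also ask what moves at the top of the path. The saddle point has a single imaginary frequency of 442i cm-1, and in that motion C8-H1 makes up 60% of the stretching of the several forming and breaking bonds in the imaginary mode. Pooling the bonds, on average the several forming and breaking bonds stand at 35% of their change in bond order at the transition state. Where this places the saddle point: the blind forecast that the transition state would be central does not hold: the saddle point is early.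

That leaves the height, and for it we fix our convention: the level is B3LYP-D3(BJ)/def2-SVP in the gas phase and the energies are given in electronic energy, unless something else is named; a barrier is counted from the complex of the two partners. The product side comes out with a reaction energy of -25.6 kcal/mol in electronic energy between the minima at the two ends of the path at B3LYP-D3(BJ)/def2-SVP in the gas phase. Two other functionals were tried on the same geometries; one returns a 74.0 kcal/mol barrier in electronic energy above the complex of the two partners at M06-2X/def2-TZVP//B3LYP-D3(BJ)/def2-SVP in the gas phase. The other returns a 71.5 kcal/mol barrier in electronic energy above the complex of the two partners at ωB97M-V/def2-TZVP//B3LYP-D3(BJ)/def2-SVP in the gas phase. At the level of the geometry itself the climb is a 70.3 kcal/mol barrier in electronic energy above the complex of the two partners at B3LYP-D3(BJ)/def2-SVP in the gas phase. The blind forecast of 48.0 kcal/mol for the barrier in electronic energy above the complex of the two partners at B3LYP-D3(BJ)/def2-SVP in the gas phase came out 22.3 kcal/mol too low.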